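`C[C@@H:7]1[S:2][CH:6]=[C:5]1c1ccc([N+](=O)[O-])cc1`

The groups at the reacting atoms can be read straight off the drawing: C7 carries a methyl group and one hydrogen, C5 carries a para-nitrophenyl group, and C6 carries one hydrogen. The step as drawn is `C[C@@H:7]1[S:2][CH:6]=[C:5]1c1ccc([N+](=O)[O-])cc1>>C/[CH:7]=[C:5](\c1ccc([N+](=O)[O-])cc1)[CH:6]=[S:2]`. The step drawn here, read from left to right, is a four-electron ring opening of a 2H-thiete. On the left stands a four-membered ring of one sulfur and three carbons, closed through S2, C6, C5 and C7. C6 and C5 share the ring's double bond, and C7 is a stereocentre with its configuration marked in the drawing. On the right stands an open chain, a thioaldehyde with C6 as its carbon and S2 as its terminal atom. The bond between S2 and C7 is the one that goes: S2-C7 breaks. No pair of atoms that was apart on the left is bonded on the right. The change in the other ring bonds is one of drawn bond type: S2-C6 rises to a double bond, C5-C7 rises to a double bond, and C6-C5 drops to a single bond. In the product, the methyl group on C7 and the para-nitrophenyl group on C5 are drawn on the same side of the C5-C7 double bond. The geometries come from B3LYP-D3(BJ)/def2-SVP and stay the same at both levels; reaction energies are differences between the reactant and the product, each at its lowest located minimum; electronic energies in the gas phase are used throughout. This step's reaction energy reads 0.1 kcal/mol at M06-2X/def2-TZVP and 0.3 kcal/mol at ωB97M-V/def2-TZVP; the shift is +0.2 kcal/mol. For this class (106 counted steps), the shift has a median of +1.4 kcal/mol, eight of ten from +0.6 kcal/mol to +2.1 kcal/mol; this step is among those counted and lies under that span. With a further step of this class in hand, its reaction energy at M06-2X/def2-TZVP plus 1.4 kcal/mol stands for the one at ωB97M-V/def2-TZVP, allowing 0.8 kcal/mol, that span's farthest reach from its median; the margin tells how well the one level can stand in for the other in this class, not how accurate either is; a margin of more than half the median (0.8 kcal/mol on 1.4 kcal/mol) leaves the sign of the shift settled in eight cases of ten and its size open between +0.6 kcal/mol and +2.1 kcal/mol: what carries over is which way, not how far. On this step: 0.1 kcal/mol plus 1.4 kcal/mol gives 1.5 kcal/mol, where ωB97M-V/def2-TZVP gives 0.3 kcal/mol; the difference, 1.2 kcal/mol, is outside the margin; without the median shift the two values lie 0.2 kcal/mol apart: on this step the rule widens the gap.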